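On seeing `Fc1cc(F)cc(-c2ccc[c:8]([N+:1]#[C-:3])c2)c1>>Fc1cc(F)cc(-c2ccc[c:8]([C:3]#[N:1])c2)c1`, the forecaster pictured the ring carbon C8 migrating from N1 to C3 in one shift. As drawn, from left to right, this step is a rearrangement of an isocyanide to a nitrile.

What do the two drawings show? On the left, C8 is bonded to N1, and N1 is bonded to the terminal carbon C3, with a formal positive charge on N1 and a formal negative charge on C3. On the right, C8 is bonded to C3, and C3 is bonded to the terminal nitrogen N1, with no formal charges. The bond C8-C3 forms and the bond C8-N1 breaks. N1 and C3 stay bonded to each other on both sides. The ring that holds C8 also bears a difluorophenyl group, meta to C8, and no bond of that second ring stands among those that change.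

How high should the climb be? The forecaster reasoned that an aromatic migrating group should ease the bridged arrangement by giving pi density to an electron-deficient centre. It thought the difluorophenyl group should weaken that donation slightly, since its fluorines would pull inductively from the far ring. It expected only a small rise in the barrier from this effect. The forecaster judged the height of the barrier from these two thoughts.

Where should the atoms stand at the top of the climb? The forecaster pictured C8 bridging the carbon-nitrogen bond, roughly above its midpoint, with that bond essentially intact. It expected the breaking C8-N1 to be stretched considerably and the forming C8-C3 to be still long. It reasoned that the two distances would be comparably stretched. The forecaster concluded that the transition state would stand roughly midway and would be central.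

What does the calculation make of the energy? To fix the scale: the level is ωB97M-V/def2-TZVP//B3LYP-D3(BJ)/def2-SVP in the gas phase and the energies are given in electronic energy with zero-point energy, unless something else is named; a barrier is counted from the minimum at the reactant end of the path. The calculation gives the step a 35.5 kcal/mol barrier in electronic energy with zero-point energy above the minimum at the reactant end of the path at ωB97M-V/def2-TZVP//B3LYP-D3(BJ)/def2-SVP in the gas phase. The blind forecast of 37.5 kcal/mol for the barrier in electronic energy with zero-point energy above the minimum at the reactant end of the path at ωB97M-V/def2-TZVP//B3LYP-D3(BJ)/def2-SVP in the gas phase came out 2.0 kcal/mol too high, which counts as a hit. Across the whole step there is a -19.2 kcal/mol reaction energy in electronic energy with zero-point energy between the minima at the two ends of the path at ωB97M-V/def2-TZVP//B3LYP-D3(BJ)/def2-SVP in the gas phase.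

Does anything lie between the two ends? The path has a single stage.

Next come the two distances, one bond at a time. The breaking bond begins at a C8-N1 distance of 1.38 Å at the reactant end of the path and stands at a C8-N1 distance of 1.78 Å at the transition state. The forecast of 1.76 Å for C8-N1 came out 0.02 Å too short, which counts as a hit.

The forming bond comes next. Its path closes with a C8-C3 distance of 1.44 Å at the product end of the path. Along the way the optimised structure has a C8-C3 distance of 1.64 Å at the transition state. The forecast of 1.80 Å for C8-C3 came out 0.16 Å too long.

Which motion carries the atoms across the top? The structure there has a single imaginary frequency of 396i cm-1. Of the stretching of the two forming and breaking bonds in the imaginary mode, C8-N1 makes up 80%. Of the stretching of the two forming and breaking bonds in the imaginary mode, C8-C3 makes up 20%.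

What happens to the electrons on the three atoms? A word on the measures: the bond orders are of Wiberg's kind, in the IAO basis and the charges are IAO charges, at B3LYP-D3(BJ)/def2-SVP. For the nitrogen the calculation places a charge of -0.10 e on N1 at the reactant end of the path beside a charge of -0.17 e on N1 at the transition state. The migrating carbon has a charge of 0.09 e on C8 at the reactant end of the path and a charge of 0.10 e on C8 at the transition state. The terminal carbon has a charge of -0.07 e on C3 at the reactant end of the path and a charge of -0.06 e on C3 at the transition state.

How far have the two bonds come? The computed structure has a bond order of 0.68 for C8-C3 and a bond order of 0.45 for C8-N1. C8-C3 has covered 62% of the way to its product bond order. C8-N1 has covered 59% of the way to its product bond order. On average the two forming and breaking bonds stand at 60% of their change in bond order.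

That leaves the position of the saddle point along the path. The blind forecast that the transition state would be central does not hold: the transition state is late.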